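`C[N:5]([N:8]=O)[CH:2](C)[C:1](=O)O`

A: Look at the ring in which the bonds change: C1, C2, N5 and N8. In the reactant `C[N:5]([N:8]=O)[CH:2](C)[C:1](=O)O` they make a chain. The carboxyl carbon C1 sits on C2, C2 carries the methylated nitrogen N5, and N5 holds the nitroso nitrogen N8.

B: And the products?

A: An imine, `C/[N:5]=[CH:2]/C`, and `O=[N:8][C:1](=O)O`, in which the nitroso group is attached to the carboxyl carbon. Reading one side against the other, C1-N8 forms, while C2-C1 breaks and N5-N8 breaks. C2-N5 rises to a double bond.

B: So the two ends of the chain must meet. What shape does the saddle point take?

A: At the transition state the reacting atoms form a ring of four atoms. The carboxyl group and the nitroso group are joined to each other, and the fragment between them is released as the imine.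

B: One bond made and two given up, all in that ring. How high is the barrier, and where do the products lie against the reactant? And how do we count?

A: The convention comes before any number: the level is B3LYP-D3(BJ)/def2-SVP in the gas phase and the energies are given in electronic energy, unless something else is named; a barrier is counted from the minimum at the reactant end of the path. All structures along the path, the saddle point and the minima on both sides, were optimised there, and the two other levels are single points on those structures.

B: Then start with the geometry's own level.

A: For the climb to the four-membered ring the calculation finds a barrier of 63.8 kcal/mol in electronic energy above the minimum at the reactant end of the path at B3LYP-D3(BJ)/def2-SVP in the gas phase. Across the whole step it yields a 27.4 kcal/mol reaction energy in electronic energy between the minima at the two ends of the path at B3LYP-D3(BJ)/def2-SVP in the gas phase.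

B: What does the next level make of the same saddle point?

A: There the result is a barrier of 64.5 kcal/mol in electronic energy above the minimum at the reactant end of the path at M06-2X/def2-TZVP//B3LYP-D3(BJ)/def2-SVP in the gas phase. As for the difference, going from B3LYP-D3(BJ)/def2-SVP to M06-2X/def2-TZVP//B3LYP-D3(BJ)/def2-SVP, in electronic energy in the gas phase, moves the barrier, counted from the minimum at the reactant end of the path, by 0.8 kcal/mol, which counts as about the same. The two ends of the path are separated by a 27.0 kcal/mol reaction energy in electronic energy between the minima at the two ends of the path at M06-2X/def2-TZVP//B3LYP-D3(BJ)/def2-SVP in the gas phase.

B: And the third level?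

A: Its single points lead to a barrier of 64.8 kcal/mol in electronic energy above the minimum at the reactant end of the path at ωB97M-V/def2-TZVP//B3LYP-D3(BJ)/def2-SVP in the gas phase, and for the step as a whole to a 26.5 kcal/mol reaction energy in electronic energy between the minima at the two ends of the path at ωB97M-V/def2-TZVP//B3LYP-D3(BJ)/def2-SVP in the gas phase.

B: How does that barrier stand against the starting value?

A: Computed on the same structures, going from B3LYP-D3(BJ)/def2-SVP to ωB97M-V/def2-TZVP//B3LYP-D3(BJ)/def2-SVP, in electronic energy in the gas phase, raises the barrier, counted from the minimum at the reactant end of the path, by 1.1 kcal/mol.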